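`CO[B:9](OC)[CH2:1][CH:6]=[CH2:8].FC[CH:3]=[O:2]`

Two methoxy groups sit on the boron atom B9, and a fluoromethyl group sits on the aldehyde carbon C3, in `CO[B:9](OC)[CH2:1][CH:6]=[CH2:8].FC[CH:3]=[O:2]>>CO[B:9](OC)[O:2][C@@H:3](CF)[CH2:8][CH:6]=[CH2:1]`. The step drawn here, read from left to right, is an allylboration of an aldehyde. The boron compound holds its allyl chain through the methylene carbon C1. C1 is joined to C6, and C6 is double-bonded to the terminal methylene carbon C8. The aldehyde carbon C3 also bears one hydrogen and is double-bonded to O2. Two bonds form: C8-C3 joins the terminal carbon of the allyl chain to the aldehyde carbon, and B9-O2 joins boron to the aldehyde oxygen. One bond breaks: C1-B9. C6-C1 rises to a double bond, while C8-C6 and O2-C3 each drop to a single bond. At the saddle point the reacting atoms form a ring of six atoms, in a boat shape. In the product, C3 is a stereocentre bearing C8 as its new neighbour, O2 links C3 to boron, and C1 is now the terminal methylene carbon of the alkene. The two barriers are taken from the separated molecules; one level serves throughout, B3LYP-D3(BJ)/def2-SVP in the gas phase, for geometries and harmonic frequencies too; in this class two molecules meet at the saddle point. The energy that vibrations keep at absolute zero, the zero-point energy, differs between starting point and saddle point: that difference is added to the electronic barrier. This step's barrier is 4.6 kcal/mol in electronic energy and 6.5 kcal/mol with zero-point energy: a correction of +1.9 kcal/mol. 56 of this class's steps give a median correction of +1.9 kcal/mol; their middle four fifths span +1.4 kcal/mol to +2.4 kcal/mol; the step told here lies inside that range. With only the electronic barrier of a further step in hand: add 1.9 kcal/mol, keep 0.5 kcal/mol as margin; at least four of five counted steps lay inside. Here: 6.5 kcal/mol by the sum, 6.5 kcal/mol by the calculation: 0.0 kcal/mol apart, inside the margin. On the same geometries the more reliable ωB97M-V/def2-TZVP gives this step an electronic barrier of 11.8 kcal/mol.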